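Which bonds change when this azimine meets this alkyne, and what barrier does the calculation give for the step? As drawn in `C/[N:1]=[N+:7](\C)[N-:9]C(=O)C(F)F.FC(F)[C:2]#[CH:5]>>C[N:1]1[N:7](C)[N:9](C(=O)C(F)F)[C:2](C(F)F)=[CH:5]1`, a methyl group sits on N1 and another on N7, a difluoroacetyl group sits on N9, a difluoromethyl group sits on C2, and a hydrogen sits on C5. As drawn, from left to right, this step is a 1,3-dipolar cycloaddition of an azimine to an alkyne.

In `C/[N:1]=[N+:7](\C)[N-:9]C(=O)C(F)F` the three nitrogens N1, N7 and N9 form a chain. N1 is double-bonded to N7, and N7 is single-bonded to N9. N7, the middle atom, carries a formal positive charge, N9 carries a formal negative charge, and N1 carries none. The atom of the difluoroacetyl group bonded to N9 is its carbonyl carbon, and the two fluorines stand on the carbon next to that carbonyl carbon.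

In `[CH:5]#[C:2]C(F)F` C2 and C5 are joined by a triple bond. C5 is the terminal carbon, and C2 is the inner one; the two fluorines of its difluoromethyl group stand one carbon away from it.

Two bonds form. N1-C5 joins the methyl-bearing end of the chain to the terminal carbon, and N9-C2 joins the acylated end to the carbon bearing the difluoromethyl group. N1-N7 drops to a single bond, and C5-C2 drops to a double bond.

The product `C[N:1]1[CH:5]=[C:2](C(F)F)[N:9](C(=O)C(F)F)[N:7]1C` has a new ring of five atoms and no formal charges. N1 now bears its methyl group, N7 and C5, while N9 bears its difluoroacetyl group, N7 and C2.

Geometries from B3LYP-D3(BJ)/def2-SVP; on them electronic energies in the gas phase, barriers from the complex of the two partners. The two molecules first bind to a complex that lies 10.8 kcal/mol below them at B3LYP-D3(BJ)/def2-SVP; from the separated molecules the saddle point stands at 1.3 kcal/mol: the barriers here count from the complex, where the climb starts. The depth of the complex is no sharp number here: in a double-zeta basis close partners borrow each other's basis functions, and that lowers both the complex and the transition state by a few kcal/mol against the separated molecules. At B3LYP-D3(BJ)/def2-SVP this step's barrier is 12.1 kcal/mol, at B3LYP-D3(BJ)/def2-TZVP 14.0 kcal/mol: a move by +1.9 kcal/mol. Of its class 304 steps are computed alike: for them that move has a median of +2.2 kcal/mol, and eight of ten lie between +1.6 kcal/mol and +2.8 kcal/mol: this step lies inside that span. What to allow for on a next step of this class computed alike: 0.6 kcal/mol around the barrier at B3LYP-D3(BJ)/def2-SVP with the class's median added, as in eight of ten or more of these steps. On this step itself 12.1 kcal/mol with the median added gives 14.3 kcal/mol, 0.3 kcal/mol from the 14.0 kcal/mol at B3LYP-D3(BJ)/def2-TZVP: within that allowance; taken as it is, the barrier at B3LYP-D3(BJ)/def2-SVP misses that at B3LYP-D3(BJ)/def2-TZVP by 1.9 kcal/mol; this step is itself among the 304 steps counted.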